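Note to self on this one. The forecaster could see the structures, the two bonds that change, the level and the medium, and it could see none of the computed numbers. The step as drawn: `c1(ccc2N3[C@@H](CC[N:4](CCC[CH2:3][Br:7])CCC3)CCc2c1)Cl>>C1[N+:4]2([CH2:3]CC1)CCCN1c3c(CC[C@@H]1CC2)cc(cc3)Cl.[Br-:7]`. The change drawn is a displacement of bromide by an amine of the same chain, which closes a ring. In the reactant, N4 carries three carbon substituents, one of them a four-carbon chain with bromine on its terminal carbon C3. In the products, N4 is a quaternary nitrogen with a formal positive charge, and bromide is a separate anion. So N4-C3 forms and C3-Br7 breaks. The cation is drawn with a new five-membered ring.

The forecaster judged C3 an open primary carbon. It judged bromide a good leaving group and N4 a fairly basic amine nitrogen. It argued that closure on a four-carbon tether should be favourable because few rotations need to be frozen. The short tether was expected to keep nitrogen, carbon and bromine somewhat off a straight line. The forecaster thought the other nitrogen and the chloroaryl group should ease the barrier somewhat. Charge separation in the gas phase should cost a good deal. The forecaster reasoned that a unimolecular step should pay only a small entropic penalty. The forecaster pictured a late transition state close to an ion pair. It expected C3-Br7 to be greatly stretched. It expected N4-C3 to be fairly short.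

The origin of the structures and energies is OrbMol v2 (a neural network potential). Counting starts at the minimum at the start of the path, with gas-phase free energy (Grimme's treatment of low modes, 298 K, 1 atm).

How high is the step? The climb comes out as a barrier of 26.5 kcal/mol. The blind guess of 21.0 kcal/mol for the barrier came out 5.5 kcal/mol too low. Then comes a reaction energy of 3.6 kcal/mol, from start to end of the path, with the products still together as an ion pair. The path was followed from a single initial conformer.

Now the bonds. Wiberg bond orders were computed with GFN2-xTB. The two changing bonds give N4-C3 with a bond order of 0.37 at the saddle point and C3-Br7 with a bond order of 0.51.

Lengths next, bromine side. The optimised structures give C3-Br7 at 1.95 Å at the start of the path and C3-Br7 measuring 2.56 Å at the transition state. The guess of 2.55 Å for C3-Br7 came out 0.01 Å too short. For the new bond, the computation shows N4-C3 at 1.52 Å in the path's last minimum and N4-C3 measuring 2.00 Å at the saddle. The guess of 2.05 Å for N4-C3 was 0.05 Å too long. The potential approximates ωB97M-V with def2-TZVPD. The reaction energy is uphill only because nothing solvates the ions in the gas phase: in a polar solvent such a ring closure runs downhill, to the ammonium salt.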